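`[CH:5]#[N+:8][S-:7].C[C:9]#[CH:4]>>C[c:9]1[cH:5][n:8][s:7][cH:4]1`

`[CH:5]#[N+:8][S-:7].CO[C:9]#[CH:4]>>CO[c:9]1[cH:5][n:8][s:7][cH:4]1`

One class holds both reactions shown: taken from left to right as drawn, either one is a 1,3-dipolar cycloaddition of a nitrile sulfide to an alkyne.

In both the methyl member and the methoxy member, the left-hand side holds the same molecule, `[CH:5]#[N+:8][S-:7]`, an open chain of C5, N8 and S7 with a C5-N8 triple bond, a positive formal charge on N8 and a negative one on S7. Beside it stands a terminal alkyne with the C9-C4 triple bond: `C[C:9]#[CH:4]` in the methyl member, `CO[C:9]#[CH:4]` in the methoxy member. The right-hand side of each reaction is one molecule free of formal charges, a five-membered ring running C9, C5, N8, S7, C4: `C[c:9]1[cH:5][n:8][s:7][cH:4]1` and `CO[c:9]1[cH:5][n:8][s:7][cH:4]1`. Two bonds form, C5-C9 and S7-C4. The triple bonds C5-N8 and C9-C4 are gone, and each of these atom pairs stands joined by a ring bond. The changed group is the substituent on C9: a methyl group in the methyl member, a methoxy group, attached through its oxygen, in the methoxy member. On both sides it sits directly on C9, an atom of the new bond C5-C9.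

Structures are not part of the comparison: reactants and products are those of B3LYP-D3(BJ)/def2-SVP, and so are the harmonic frequencies; the four reaction energies are computed at B3LYP-D3(BJ)/def2-SVP for the gas phase; lower means more negative or less positive, and a lower member is named only where the two differ by more than 1.0 kcal/mol; one definition serves both members: right-hand side less left-hand side, taken between the separate, relaxed molecules of the two sides; the conditions behind a free energy are an ideal gas at 1 atm for each molecule, and 298.15 K; two molecules end as one in both reactions: translation and rotation are given up for vibration, a loss of entropy that the free energy counts and the electronic energy does not.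

For the reaction energy in electronic energy the calculation returns -82.6 kcal/mol for the methyl member and -90.2 kcal/mol for the methoxy member: a difference of 7.6 kcal/mol, and the methoxy member lies lower.

In free energy the methyl member shows a reaction energy of -66.7 kcal/mol, the methoxy member one of -72.8 kcal/mol: the methoxy member is lower in reaction energy by 6.1 kcal/mol.

Subtracting the methyl member's reaction energy from the methoxy member's gives the energy of a formal exchange: the methoxy member's reaction forwards, the methyl member's backwards.

The methyl member's reaction energy shifts by +15.9 kcal/mol between electronic energy and free energy; the methoxy member's shifts by +17.4 kcal/mol; that takes the difference from -7.6 kcal/mol to -6.1 kcal/mol: a change of 1.5 kcal/mol.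

For this class the count runs over 363 pairs, which draw on 281 reactions: a reaction energy shifts by 16.9 kcal/mol in the median, a difference by 0.3 kcal/mol (sizes only); eight in ten differences change by 0.8 kcal/mol at most; a lower member can be named in electronic energy in 186 pairs: in free energy the same member is lower in 170, the other in none, and the call is too close in 16; this pair was itself counted.

For one more pair from the class, no correction is applied: the difference in electronic energy is taken over in free energy, and eight times out of ten that misses by 0.8 kcal/mol or less; the lower member stays the lower in 170 of 186 pairs that can be ranked; for a single reaction energy the median shift is 16.9 kcal/mol, two times the difference's 0.3 kcal/mol or more; whether the harmonic treatment is right in itself, these counts do not say.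

The rule, applied to this pair, misses by 1.5 kcal/mol, outside the 0.8 kcal/mol allowed; in electronic energy as in free energy, the lower reaction energy belongs to the methoxy member.

How often such an estimate holds was counted on some computed cases of the class; for further cases it may hold less often.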